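Before any energy is trusted, what can be read off the drawings? Start with the two formate esters, `C[C@H:8]([CH2:2][O:6][CH:5]=[O:3])c1ccc([N+](=O)[O-])cc1` and `COC[C@@H:8](C)[CH2:2][O:6][CH:5]=[O:3]`. In both, C8 bears H8, a methyl group and the methylene C2; C2 is joined to O6, O6 to the formyl carbon C5, and C5 to the carbonyl oxygen O3. The one change sits on C8 itself, a reacting atom: the 4-nitrophenyl member has its ring there, and the methoxymethyl member has an ether arm. The step as drawn is `C[C@@H:8](c1ccc([N+](=O)[O-])cc1)[CH2:2][O:6][CH:5]=[O:3]>>C[C:8](c1ccc([N+](=O)[O-])cc1)=[CH2:2].[O:6]=[CH:5][OH:3]`, and the methoxymethyl member runs through the same named atoms. H8-O3 forms, H8-C8 breaks and C2-O6 breaks, while C8-C2 and C5-O6 rise to double bonds and C5-O3 drops to a single bond. The six atoms H8, C8, C2, O6, C5 and O3 make up the ring of the transition state.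

What should each group on C8 do? The forecaster reasoned that C8 would carry partial positive charge at the transition state. The forecaster expected the ring on C8 to spread that charge and to conjugate with the forming double bond. It reasoned that the para nitro group would eat into this advantage. The methoxymethyl arm was thought to offer only weak help. The forecaster concluded that the 4-nitrophenyl member would have the lower barrier by a moderate margin.

What follows is electronic energy at ωB97M-V/def2-TZVP on geometries from B3LYP-D3(BJ)/def2-SVP in the gas phase, with each barrier counted from the reactant at its lowest located minimum, wherever nothing else is named. On the direction of the effect: the blind forecast that the 4-nitrophenyl member would have the lower barrier holds: the barrier in electronic energy above the reactant at its lowest located minimum at ωB97M-V/def2-TZVP//B3LYP-D3(BJ)/def2-SVP in the gas phase for the 4-nitrophenyl member, 51.0 kcal/mol, is lower than that for the methoxymethyl member, 53.9 kcal/mol. As one figure, the barrier in electronic energy above the reactant at its lowest located minimum at ωB97M-V/def2-TZVP//B3LYP-D3(BJ)/def2-SVP in the gas phase of the methoxymethyl member lies 2.9 kcal/mol above that of the 4-nitrophenyl member. The blind forecast of 2.5 kcal/mol for the gap by which the 4-nitrophenyl member would lie below the other, both barriers taken in electronic energy above the reactant at its lowest located minimum at ωB97M-V/def2-TZVP//B3LYP-D3(BJ)/def2-SVP in the gas phase, came out 0.4 kcal/mol too small, which counts as a hit. What do the two barriers come to at the level of the geometries? The barrier in electronic energy above the reactant at its lowest located minimum at B3LYP-D3(BJ)/def2-SVP in the gas phase for the 4-nitrophenyl member, 45.9 kcal/mol, is lower than that for the methoxymethyl member, 50.4 kcal/mol.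

A gap between barriers still leaves open what differs at the saddle point, and each quantity has to be asked for in turn. The charges are IAO charges and the bond orders are of Wiberg's kind, in the IAO basis, at B3LYP-D3(BJ)/def2-SVP. Where does each transition state stand on its path? The transition state is central in both members. The changed group stands on C8. The next things to ask about are H8, C8 and its neighbour C2, and how far the three forming and breaking bonds have come. The two members are about the same in the mean share of their change in bond order that the three forming and breaking bonds have made, the charge on H8, the charge on C8, the charge on C2 and the synchronicity, all at the transition state. And inside the 4-nitrophenyl member, how do H8-O3 and C2-O6 stand against each other? At the transition state of the 4-nitrophenyl member, H8-O3 and C2-O6 are about equally far along. Where does the step end, once the two products have separated? The reaction energy in electronic energy between the separate, relaxed molecules of the two sides at ωB97M-V/def2-TZVP//B3LYP-D3(BJ)/def2-SVP in the gas phase for the methoxymethyl member, 16.3 kcal/mol, is higher than that for the 4-nitrophenyl member, 14.8 kcal/mol.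

That leaves the two oxygens. O6 is the atom that parts from C2, and the question is what charge it holds in each member. The charge on O6 at the transition state of the methoxymethyl member, -0.46 e, is more negative than that at the transition state of the 4-nitrophenyl member, -0.41 e. O3 is the atom that takes up H8, and the same question applies. The charge on O3 at the transition state of the methoxymethyl member, -0.47 e, is more negative than that at the transition state of the 4-nitrophenyl member, -0.43 e. Does the charge on O6 at the transition state go along with the barrier here?

In this pair the lower barrier in electronic energy above the reactant at its lowest located minimum at ωB97M-V/def2-TZVP//B3LYP-D3(BJ)/def2-SVP in the gas phase goes with the less negative charge on O6 at the transition state.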